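Which bonds have to be made and broken, and between which labelled atoms, in the step `C[C:4]1(C)[C:6](=O)[CH:5]=[C:2]1C1OCCO1>>C[C:4](C)=[C:2](C1OCCO1)[CH:5]=[C:6]=O`?

The step drawn here, read from left to right, is an electrocyclic ring opening of a cyclobutenone to a vinylketene.

The one bond that has to be broken is C6-C4, a single bond of the ring. No bond has to be made between atoms that are unbonded in the reactant. Three other bonds change their order as drawn: C6-C5 rises to a double bond, C2-C4 rises to a double bond, and C5-C2 drops to a single bond.

The reactant, `C[C:4]1(C)[C:6](=O)[CH:5]=[C:2]1C1OCCO1`, has a four-membered carbon ring, and its atoms run C2, C4, C6, C5 around that ring. C4 is a quaternary ring carbon: it bears two methyl groups and is joined to C6 and C2. C6 is the carbonyl carbon of the ring, with its oxygen outside the ring, and is joined to C4 and C5. C5 bears one hydrogen and is double-bonded to C2. C2 carries the one ring substituent besides those methyl groups, a five-membered cyclic acetal: the acetal carbon is attached directly to C2 and holds two oxygen atoms, which an ethylene bridge links. The acetal ring, the two methyl groups and the hydrogen on C5 appear unchanged on both sides of the arrow.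

The product, `C[C:4](C)=[C:2]([CH:5]=[C:6]=O)C1OCCO1`, is open-chain. C4 now bears its two methyl groups and a double bond to C2, and C5, with its hydrogen, is double-bonded to C6, the ketene carbon, which keeps its double bond to oxygen.

Barriers from the reactant at its lowest located minimum, in electronic energy, in the gas phase, on geometries optimised at B3LYP-D3(BJ)/def2-SVP.

From B3LYP-D3(BJ)/def2-SVP to ωB97M-V/def2-TZVP this step's barrier goes from 27.8 kcal/mol to 31.8 kcal/mol: by +4.0 kcal/mol.

The 578 steps of its class computed alike show +3.4 kcal/mol in the median for that change, eight of ten between +2.4 kcal/mol and +4.4 kcal/mol: this step lies inside that span.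

For a next step of this class computed alike: add the class's median to the barrier at B3LYP-D3(BJ)/def2-SVP and allow for 1.0 kcal/mol: so near the sum came to the barrier at ωB97M-V/def2-TZVP in eight of ten or more of these steps.

Held against this step: the sum, 31.2 kcal/mol, lies 0.6 kcal/mol from the barrier at ωB97M-V/def2-TZVP, 31.8 kcal/mol: inside the allowance.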